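The question is how high the barrier of the step `CC[C:2](=[O:1])/[CH:5]=[C:7](/C)[O:4][C:9](=O)CC(=O)OC>>CC/[C:2]([O:1][C:9](=O)CC(=O)OC)=[CH:5]/[C:7](C)=[O:4]` stands, and which of several correct numbers deserves that name.

As drawn, C2 carries an ethyl group and the carbonyl oxygen O1, C7 carries a methyl group and the oxygen O4, and C5, with its one hydrogen, links the two. O4 is bonded to C9, the carbonyl carbon of an acyl chain that ends in a methyl ester. O1-C9 forms and O4-C9 breaks. C2-C5 rises to a double bond, C7-O4 rises to a double bond, O1-C2 drops to a single bond and C5-C7 drops to a single bond.

As drawn, from left to right, this step is a 1,5-shift of an acyl group between the two oxygens of an enol ester of a 1,3-dicarbonyl compound.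

The forecaster pictured O1 as a weak nucleophile attacking C9. It reasoned that tetrahedral character would have to build at C9 with charge separation and no outside help. It expected the ester's substituents to help with the negative charge on the departing O4. It thought the cyclic transition state would still distort the conjugated system.

For the reaction energy, the forecaster reasoned that reactant and product were constitutional twins, each with one conjugated ketone and one conjugated enol ester. It thought an ethyl group would stabilise a carbonyl more than a methyl group would, so moving the ketone to the methyl-bearing carbon should cost energy. It expected the enol ester carbon to gain in return and the two effects to nearly cancel.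

Barriers are counted from the reactant at its lowest located minimum; unless something else is named they are given in electronic energy, in the gas phase, at ωB97M-V/def2-TZVP//B3LYP-D3(BJ)/def2-SVP.

The calculation arrives at a barrier of 14.3 kcal/mol in electronic energy above the reactant at its lowest located minimum at ωB97M-V/def2-TZVP//B3LYP-D3(BJ)/def2-SVP in the gas phase. On the barrier, the blind forecast of 27.0 kcal/mol for the barrier in electronic energy above the reactant at its lowest located minimum at ωB97M-V/def2-TZVP//B3LYP-D3(BJ)/def2-SVP in the gas phase was 12.7 kcal/mol too high.

With zero-point energy, the climb comes out as a barrier of 13.9 kcal/mol in electronic energy with zero-point energy above the reactant at its lowest located minimum at ωB97M-V/def2-TZVP//B3LYP-D3(BJ)/def2-SVP in the gas phase. Enthalpy shows a barrier of 13.5 kcal/mol in enthalpy above the reactant at its lowest located minimum at ωB97M-V/def2-TZVP//B3LYP-D3(BJ)/def2-SVP in the gas phase. The free energy brings a barrier of 14.4 kcal/mol in free energy (harmonic, 1 atm) above the reactant at its lowest located minimum at ωB97M-V/def2-TZVP//B3LYP-D3(BJ)/def2-SVP in the gas phase. Going from electronic energy to free energy (harmonic, 1 atm) at B3LYP-D3(BJ)/def2-SVP in the gas phase moves the barrier, counted from the reactant at its lowest located minimum, by 0.1 kcal/mol, which counts as about the same. The treatment of the low modes is the next choice, and it gives a barrier of 14.4 kcal/mol in free energy (low modes after Grimme, 1 atm) above the reactant at its lowest located minimum at ωB97M-V/def2-TZVP//B3LYP-D3(BJ)/def2-SVP in the gas phase.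

The standard state of a free energy is the reference pressure or concentration at which each species is counted. The other standard state yields a barrier of 14.4 kcal/mol in free energy (harmonic, 1 M) above the reactant at its lowest located minimum at ωB97M-V/def2-TZVP//B3LYP-D3(BJ)/def2-SVP in the gas phase, and with the low modes treated after Grimme it yields a barrier of 14.4 kcal/mol in free energy (low modes after Grimme, 1 M) above the reactant at its lowest located minimum at ωB97M-V/def2-TZVP//B3LYP-D3(BJ)/def2-SVP in the gas phase.

Back in electronic energy, the count can start from the minimum at the reactant end of the path, and then the calculation shows a barrier of 14.3 kcal/mol in electronic energy above the minimum at the reactant end of the path at ωB97M-V/def2-TZVP//B3LYP-D3(BJ)/def2-SVP in the gas phase.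

The path ends with a reaction energy of 0.9 kcal/mol in electronic energy between the minima at the two ends of the path at ωB97M-V/def2-TZVP//B3LYP-D3(BJ)/def2-SVP in the gas phase. The geometry level shows a reaction energy of 0.3 kcal/mol in electronic energy between the minima at the two ends of the path at B3LYP-D3(BJ)/def2-SVP in the gas phase. The two sides show a reaction energy of -0.4 kcal/mol in electronic energy between the separate, relaxed molecules of the two sides at ωB97M-V/def2-TZVP//B3LYP-D3(BJ)/def2-SVP in the gas phase. The blind forecast of 0.5 kcal/mol for the reaction energy in electronic energy between the separate, relaxed molecules of the two sides at ωB97M-V/def2-TZVP//B3LYP-D3(BJ)/def2-SVP in the gas phase was 0.9 kcal/mol too high, which counts as a hit.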